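What can be read off the drawing before any number is asked for? The reactant `C[C:5](=O)[CH:9](C)[CH2:2]C` is a ketone. C5 is its carbonyl carbon and bears a methyl group and the oxygen. Next to it stands C9, which bears a methyl group and a hydrogen. C9 is joined to C2, which bears a methyl group and the hydrogen H2. The products are the alkene `C/[CH:2]=[CH:9]/C` and the aldehyde `C[CH:5]=O`. To get there, C2-H2 breaks, C5-H2 forms, C9-C5 breaks, and C9-C2 rises to a double bond. The reacting atoms C5, C9, C2 and H2 make a ring of four atoms at the transition state.

What would one expect from that alone? The forecaster reasoned that a hydrogen could bridge two carbons set one carbon apart only at a great cost in angles and orbital alignment. It reasoned that the oxygen would stay a spectator, since the hydrogen lands on carbon. The methyl groups and the acetyl group were thought to help only slightly, so a very high barrier was expected. On the sequence, the forecaster argued that the light hydrogen should move at the outset, so that C2-H2 would change before C5-H2. The forecaster judged that the products should be much less stable than the reactant, and it reasoned that the transition state would therefore be central. The forecaster pictured one saddle point, and it expected a single stage with no plateau in between.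

Two conventions have to be known before the path can be followed. For the energies, unless something else is named, an energy here is an electronic energy at B3LYP-D3(BJ)/def2-SVP in the gas phase, and a barrier is counted from the minimum at the reactant end of the path. For the bonding, the charges are IAO charges and the bond orders are of Wiberg's kind, in the IAO basis.

Where do H2 and its two carbon partners stand near the reactant end? In the calculation, at 23% of the stretch of the path in which the bonds change the electronic energy at B3LYP-D3(BJ)/def2-SVP in the gas phase is 57.6 kcal/mol above the minimum at the reactant end of the path, with C5-H2 at 1.50 Å (bond order 0.23), C2-H2 at 1.31 Å (0.67), C9-C5 at 1.65 Å (0.85). The next thing to know is where the top of the path lies: the transition state lies at 42% of the stretch of the path in which the bonds change. How high is that top? The optimised saddle point stands for a barrier in electronic energy above the minimum at the reactant end of the path at B3LYP-D3(BJ)/def2-SVP in the gas phase that comes to 76.3 kcal/mol. A second level on the same geometry yields a barrier in electronic energy above the minimum at the reactant end of the path at ωB97M-V/def2-TZVP//B3LYP-D3(BJ)/def2-SVP in the gas phase that comes to 79.0 kcal/mol. On the height, the blind forecast of 78.0 kcal/mol for the barrier in electronic energy above the minimum at the reactant end of the path at B3LYP-D3(BJ)/def2-SVP in the gas phase came out 1.7 kcal/mol too high, which counts as a hit.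

Do the bonds change as one, or in turn? For the hydrogen and the carbon skeleton, along the path C9-C5 lags behind C2-H2. The new bond to hydrogen has its own answer: along the path C5-H2 changes before C9-C5. Between the two bonds to H2, the blind forecast that C2-H2 would change before C5-H2 along the path has the numbers leaning in its favour: the bond orders put C2-H2 slightly ahead, though not by enough on every measure for a firm call.

What is left of the link between the two fragments near the product end? There, at 95% of the stretch of the path in which the bonds change the electronic energy at B3LYP-D3(BJ)/def2-SVP in the gas phase is 46.0 kcal/mol above the minimum at the reactant end of the path, with C5-H2 at 1.12 Å (bond order 0.88), C2-H2 at 2.17 Å (0.01), C9-C5 at 2.26 Å (0.14).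

Two questions remain. Regarding the place of the saddle point, the blind forecast that the transition state would be central does not hold: judged by how far the bond changes have come, the transition state is late. The forecast that the path would run in one stage holds: the path runs in one stage.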